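The forecaster could see the drawn structures, the list of bonds that change, and the method and medium in which the answer was wanted; it could see no energy, no length and no bond order. The reactant `C[N:5]1[C:1](N)=[CH:9][N:7](O)[NH:8]1` is a five-membered ring built from N5, C1, C9, N7 and N8. N5 carries a methyl group, C1 an amino group, N7 a hydroxyl group, and N8 a hydrogen. In the step `C[N:5]1[C:1](N)=[CH:9][N:7](O)[NH:8]1>>C/[N:5]=[NH+:8]/[N-:7]O.N[C:1]#[CH:9]` the ring opens at two places: N5-C1 breaks and N7-C9 breaks. The three nitrogen atoms leave as one chain, `C/[N:5]=[NH+:8]/[N-:7]O`, drawn with N5-N8 now a double bond, a formal positive charge on N8 and a formal negative charge on N7. The two carbon atoms leave as `[CH:9]#[C:1]N`, in which C1-C9 is drawn as a triple bond.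

The forecaster reasoned that a fragmentation releasing a charge-separated nitrogen chain and an amino-substituted alkyne should be costly in energy. It therefore expected products lying high above the ring, and it expected a late transition state with both ring bonds already stretched. The forecaster thought that the two bonds would stretch unequally. It reasoned that the amino group on C1 would push electron density toward C9, while N7 would be the anionic end of the chain. This mismatch of polarity was expected to keep N7-C9 the shorter of the two at the saddle point. The forecaster argued that lone pairs on the methylated N5 and on the amino group of C1 would repel, so that N5-C1 should be the longer one. For the barrier, the forecaster assumed a height that it judged typical of cycloreversions giving an unstabilised chain of this kind and an amino alkyne.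

The geometry comes first. In the optimised ring the starting values are N7-C9 measuring 1.44 Å at the reactant end of the path and N5-C1 measuring 1.41 Å. At the saddle point, where the reacting atoms form a ring of five atoms, the calculation finds N7-C9 measuring 2.14 Å at the transition state; the forecast of 2.05 Å for N7-C9 was 0.09 Å too short, which counts as a hit. The optimised structure also has N5-C1 measuring 2.12 Å, and the forecast of 2.20 Å for N5-C1 was 0.08 Å too long, which counts as a hit. Set side by side, N7-C9 at the transition state, 2.14 Å, and N5-C1, 2.12 Å, are about the same. The motion across the saddle point is characterised by a single imaginary frequency of 487i cm-1, and within that mode N7-C9 makes up 53% of the stretching of the two breaking bonds in the imaginary mode.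

How far the electronic reorganisation has gone is a separate question from distance. For what follows, the bond orders are of Wiberg's kind, in the IAO basis and the charges are IAO charges, at B3LYP-D3(BJ)/def2-SVP. By that measure N7-C9 has made 65% of its change in bond order at the transition state, and N5-C1 has made 67% of its change in bond order. The bonds that are kept are described by C1-C9 with a bond order of 2.34, N7-N8 with a bond order of 1.28 and N5-N8 with a bond order of 1.23. The computed path has a synchronicity of 0.98 at the transition state, and along the path the bonds change in one stage. On the position of the saddle point along the path, the blind forecast that the transition state would be late holds: this is a late transition state.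

The energies remain. As a convention, energies are given in electronic energy at ωB97M-V/def2-TZVP//B3LYP-D3(BJ)/def2-SVP in the gas phase, unless something else is named, and a barrier is counted from the minimum at the reactant end of the path. The two ends of the path are separated by a reaction energy of 42.1 kcal/mol in electronic energy between the minima at the two ends of the path at ωB97M-V/def2-TZVP//B3LYP-D3(BJ)/def2-SVP in the gas phase. Two other functionals were applied to the same geometries, and the first yields a barrier of 61.7 kcal/mol in electronic energy above the minimum at the reactant end of the path at B3LYP-D3(BJ)/def2-SVP in the gas phase. The second yields a barrier of 68.4 kcal/mol in electronic energy above the minimum at the reactant end of the path at M06-2X/def2-TZVP//B3LYP-D3(BJ)/def2-SVP in the gas phase. The reference method of this discussion returns a barrier of 69.9 kcal/mol in electronic energy above the minimum at the reactant end of the path at ωB97M-V/def2-TZVP//B3LYP-D3(BJ)/def2-SVP in the gas phase. The blind forecast of 42.0 kcal/mol for the barrier in electronic energy above the minimum at the reactant end of the path at ωB97M-V/def2-TZVP//B3LYP-D3(BJ)/def2-SVP in the gas phase was 27.9 kcal/mol too low.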